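The propanoyl member: `CCC(=O)[C@H:2]1[CH2:8][C:9](C(F)(F)F)=[N:4]1>>CCC(=O)/[CH:2]=[N:4]/[C:9](C(F)(F)F)=[CH2:8]`. The 4-chlorophenyl member: `FC(F)(F)[C:9]1=[N:4][C@@H:2](c2ccc(Cl)cc2)[CH2:8]1>>FC(F)(F)[C:9](/[N:4]=[CH:2]/c1ccc(Cl)cc1)=[CH2:8]`. The pair shown is made of two reactions of a single class: from left to right as drawn, a four-electron ring opening of a 1-azetine each time.

Both reactions share one core of four atoms, C2, N4, C9 and C8, and one trifluoromethyl group, which sits on C9. On the left-hand side of each reaction these four atoms form a ring, with a double bond between C9 and N4, a methylene carbon at C8, and one hydrogen and the varied group on C2. On the right-hand side they form an open chain, running from C2 through N4 and C9 to a terminal methylene carbon at C8. C8-C2 breaks, and with it the ring is gone. The remaining three ring bonds persist with new drawn orders: C8-C9 rises to a double bond, N4-C2 rises to a double bond, and C9-N4 drops to a single bond. C2 is a stereocentre on the left-hand side and a doubly bonded carbon on the right-hand side. The one group that is changed is the group on C2: a propanoyl group in the propanoyl member, a 4-chlorophenyl group in the 4-chlorophenyl member. On both sides of each reaction this group sits directly on C2, an atom whose bonds change. C2 is joined to the carbonyl carbon of the propanoyl group, and to a ring carbon of the 4-chlorophenyl group, with the chlorine at the para position of that ring.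

The four reaction energies are electronic energies, computed for the gas phase; lower means more negative or less positive, and a lower member is named only where the two differ by more than 1.0 kcal/mol; reactants and products keep the structures optimised at B3LYP-D3(BJ)/def2-SVP, at whichever level their energy is computed; a reaction energy is, for both members, the difference between the reactant and the product, each at its lowest located minimum, left-hand side subtracted from right-hand side. The propanoyl member has a reaction energy of -9.9 kcal/mol at B3LYP/def2-SVP, the 4-chlorophenyl member one of -15.4 kcal/mol; the two differ by 5.5 kcal/mol, with the 4-chlorophenyl member the lower. For the reaction energy at B3LYP-D3(BJ)/def2-SVP the calculation returns -10.0 kcal/mol for the propanoyl member and -15.3 kcal/mol for the 4-chlorophenyl member; the difference comes to 5.3 kcal/mol, and the lower value belongs to the 4-chlorophenyl member. Subtracting the propanoyl member's reaction energy from the 4-chlorophenyl member's gives the energy of a formal exchange: the 4-chlorophenyl member's reaction forwards, the propanoyl member's backwards. The shifts from B3LYP/def2-SVP to B3LYP-D3(BJ)/def2-SVP are -0.1 kcal/mol (the propanoyl member) and +0.1 kcal/mol (the 4-chlorophenyl member); that takes the difference from -5.5 kcal/mol to -5.3 kcal/mol: a change of 0.2 kcal/mol. Within the class (399 counted pairs from 336 reactions), a pair's difference changes by a median of 0.3 kcal/mol, against 1.0 kcal/mol for a reaction energy alone, both as sizes; in eight pairs out of ten the change is 0.7 kcal/mol or less; a lower member is named at B3LYP/def2-SVP in 312 pairs; at B3LYP-D3(BJ)/def2-SVP that member stays lower in 297, gives way in 1, and the call is too close in 14; this pair is part of that count. For one more pair from the class, take the difference as it stands at B3LYP/def2-SVP and use that value at B3LYP-D3(BJ)/def2-SVP: eight pairs out of ten stay within 0.7 kcal/mol; the ranking is kept in 297 of 312 ranked pairs; for a single reaction energy the median shift is 1.0 kcal/mol, two times the difference's 0.3 kcal/mol or more; the accuracy of either level is not what these counts test. This pair's own difference changes by 0.2 kcal/mol between the two settings, within the rule's 0.7 kcal/mol; and the 4-chlorophenyl member keeps the lower reaction energy from B3LYP/def2-SVP to B3LYP-D3(BJ)/def2-SVP.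

How often such an estimate holds was counted on some computed cases of the class; for further cases it may hold less often.

On the same geometries the more reliable ωB97M-V/def2-TZVP gives reaction energies of -4.0 kcal/mol for the propanoyl member and -8.2 kcal/mol for the 4-chlorophenyl member.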